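`CC(=O)c1ccc([C:9]#[N+:8][CH-:4]/[CH:7]=[CH:1]/C)cc1`

Notes to self, groups at the reacting atoms. C9 carries a benzene ring with an acetyl group para to it, and C1 carries a methyl group and one hydrogen. The step as drawn: `CC(=O)c1ccc([C:9]#[N+:8][CH-:4]/[CH:7]=[CH:1]/C)cc1>>CC(=O)c1ccc([C:9]2=[N:8][CH:4]=[CH:7][C@H:1]2C)cc1`. As drawn, from left to right, this step is a 1,5-electrocyclisation of a C-vinyl nitrile ylide.

Left side: an open chain. The benzene ring is attached to C9, C9 is triply bonded to N8, N8 is bonded to C4, C4 is bonded to C7, and C7 is doubly bonded to C1. The methyl group on C1 is drawn trans to C4 across that double bond. C4 and C7 carry one hydrogen each. Formal charges: plus on N8, minus on C4, neutral overall. C9 and C1 are the two ends of the chain.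

Right side: a neutral ring compound with no formal charges. The ring is five-membered, with one nitrogen and four carbons. The ring atoms are C9, N8, C4, C7 and C1, in that order. C9-C1 is the new bond, and as drawn no bond breaks. C9-N8 is a triple bond on the left and a double bond on the right. C7-C1 drops to a single bond. C4-C7 rises to a double bond. C9 has two neighbours on the left and three on the right, with C1 as the added one. C1 is now a ring carbon bonded to C7, C9, the methyl carbon and its hydrogen, and the product is drawn with a defined configuration at that centre.

Each reaction energy is taken between the reactant and the product, each at its lowest located minimum; the energies are electronic, in the gas phase; both levels are run on one set of geometries, from B3LYP-D3(BJ)/def2-SVP. From B3LYP-D3(BJ)/def2-SVP to ωB97M-V/def2-TZVP this step's reaction energy goes from -39.8 kcal/mol to -49.4 kcal/mol; that is a shift of -9.6 kcal/mol. Among the 145 steps counted for this class, the shift has its median at -8.9 kcal/mol; -9.8 kcal/mol to -7.4 kcal/mol holds eight of ten; this step, one of those counted, lies inside that span. On a further step of the class, its reaction energy at B3LYP-D3(BJ)/def2-SVP less 8.9 kcal/mol stands for the one at ωB97M-V/def2-TZVP, give or take 1.5 kcal/mol, as far as that span reaches from the median; it is the shift's spread that the margin measures: how near either level comes to the true value is another matter. Applied to this step, the rule turns -39.8 kcal/mol into -48.7 kcal/mol (less 8.9 kcal/mol), against -49.4 kcal/mol at ωB97M-V/def2-TZVP; the two values lie 0.7 kcal/mol apart, inside the margin; if the 8.9 kcal/mol is left out, the gap comes to 9.6 kcal/mol.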